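Start with what you can read off the drawing: `C1CC[CH:4]=[N+:8]([O-:3])C1.C[C:9](C)=[S:1]>>C[C:9]1(C)[O:3][N:8]2CCCC[C@H:4]2[S:1]1`. Partner A is `[O-:3][N+:8]1=[CH:4]CCCC1`, which bears O3, C4 and N8, and partner B is `C[C:9](C)=[S:1]`, which bears S1 and C9. The ring of partner A has six atoms. In that partner, C4 carries one hydrogen and a double bond to N8; N8 bears the positive formal charge and O3 the negative one. In partner B, C9 carries two methyl groups and a double bond to S1. The step drawn here, read from left to right, is a 1,3-dipolar cycloaddition of a nitrone to a thiocarbonyl group.

What has to change? C4-S1 forms and O3-C9 forms. C4-N8 drops to a single bond, and S1-C9 drops to a single bond. The product carries a new ring of five atoms, fused to the old one. So what is open? How long are the two new contacts at the saddle point, which partner gives electrons, and how high is the climb?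

Take the geometry. The saddle point shows 2.61 Å for C4-S1 and 2.05 Å for O3-C9 at the transition state. In the finished ring the calculation has a C4-S1 distance of 1.88 Å at the product end of the path and an O3-C9 distance of 1.47 Å. Charges are IAO charges and bond orders are Wiberg bond orders in the IAO basis, at B3LYP-D3(BJ)/def2-SVP. How far has each new bond come? C4-S1 has made 24% of its change in bond order at the transition state, and O3-C9 has made 33% of its change in bond order. The drawn double bonds show a C4-N8 bond order of 1.47 and an S1-C9 bond order of 1.47. And where does that place the saddle point on the path? This is an early transition state.

Which partner gives electrons? Partner A has given up 0.15 e of charge at the transition state, and partner B has taken up 0.15 e of charge at the transition state. And the frontier orbitals? The gap from the HOMO of partner A to the LUMO of partner B at B3LYP-D3(BJ)/def2-SVP, 3.8 eV, is smaller than the gap from the HOMO of partner B to the LUMO of partner A at B3LYP-D3(BJ)/def2-SVP, 5.4 eV.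

Now you need energies. Here the level is ωB97M-V/def2-TZVP//B3LYP-D3(BJ)/def2-SVP in the gas phase, energies are told in electronic energy and a barrier is measured from the separated molecules, save where something else is named. What does it cost to bend each partner into shape? The electronic distortion energy of partner B at B3LYP-D3(BJ)/def2-SVP in the gas phase, 7.1 kcal/mol, is larger than that of partner A, 5.6 kcal/mol. The distorted partners then meet with an electronic interaction energy of -24.4 kcal/mol between the two distorted partners at the transition state at B3LYP-D3(BJ)/def2-SVP in the gas phase.

How high is the barrier? The calculation gives a barrier that comes to -7.5 kcal/mol in electronic energy above the separated molecules at ωB97M-V/def2-TZVP//B3LYP-D3(BJ)/def2-SVP in the gas phase. In the calculation the step itself has a barrier that comes to 2.3 kcal/mol in electronic energy above the complex of the two partners at ωB97M-V/def2-TZVP//B3LYP-D3(BJ)/def2-SVP in the gas phase. The separated molecules first bind to a complex that lies 9.8 kcal/mol below them; the saddle point lies above that complex and below the separated molecules: hence the minus sign.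

And where does the step end? The path closes with a reaction energy that comes to -33.0 kcal/mol in electronic energy between the separate, relaxed molecules of the two sides at ωB97M-V/def2-TZVP//B3LYP-D3(BJ)/def2-SVP in the gas phase.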